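Start with what you can read off the board. Here is the first anion: `O=[N+]([O-])c1cc[c:3]([C:7](=[O:9])[N-:1][Cl:4])cc1`. What sits on the reacting atoms? The nitrogen N1 carries the formal negative charge and holds the chlorine Cl4. Its other neighbour is the carbonyl carbon C7, which bears the oxygen O9 and is joined to the ring carbon C3. Now the step as drawn: `O=[N+]([O-])c1cc[c:3]([C:7](=[O:9])[N-:1][Cl:4])cc1>>O=[N+]([O-])c1cc[c:3]([N:1]=[C:7]=[O:9])cc1.[Cl-:4]`. You can count the changes yourself. C3-C7 breaks and C3-N1 forms: the ring moves from carbon to nitrogen. N1-Cl4 breaks and chloride leaves. C7-N1 rises to a double bond.

The partner in this comparison is `[O:9]=[C:7]([N-:1][Cl:4])[c:3]1ccc(F)cc1`. What has been changed? The nitro group of the 4-nitrophenyl member gives way to the fluorine of the 4-fluorophenyl member. Where does that group sit? On the ring carbon across from C3. It stands on no atom that gains or loses a bond, and on no neighbour of one.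

What would you say from the structures alone? The forecaster pictured the migrating ring bridged between C7 and N1 with a share of positive charge at C3. It reasoned that anything drawing electron density from the ring would raise the barrier. It argued that the nitro group would drain density from C3 and make the ring a poorer migrating group. It judged the net influence of the fluoro substituent to be close to neutral or slightly favorable. It thought that the nitro group would also stabilize the reactant anion somewhat. The forecaster concluded that the 4-fluorophenyl member would have the lower barrier. It guessed a size for the gap as well.

For the energies that come now, barriers are counted from the reactant at its lowest located minimum; the geometries were optimised in that medium too; unless something else is named they are given in electronic energy, in a conductor-like polarizable continuum model of water, at ωB97M-V/def2-TZVP//B3LYP-D3(BJ)/ma-def2-SVP (with p functions on hydrogen). The blind forecast that the 4-fluorophenyl member would have the lower barrier holds: the barrier in electronic energy above the reactant at its lowest located minimum at ωB97M-V/def2-TZVP//B3LYP-D3(BJ)/ma-def2-SVP (with p functions on hydrogen) in a conductor-like polarizable continuum model of water for the 4-fluorophenyl member, 22.2 kcal/mol, is lower than that for the 4-nitrophenyl member, 24.5 kcal/mol. As for the size of the gap, the blind forecast of 3.0 kcal/mol for the gap by which the 4-fluorophenyl member would lie below the other, both barriers taken in electronic energy above the reactant at its lowest located minimum at ωB97M-V/def2-TZVP//B3LYP-D3(BJ)/ma-def2-SVP (with p functions on hydrogen) in a conductor-like polarizable continuum model of water, came out 0.7 kcal/mol too large, which counts as a hit.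

What does the one change do to the barrier in the calculation? The barrier in electronic energy above the reactant at its lowest located minimum at ωB97M-V/def2-TZVP//B3LYP-D3(BJ)/ma-def2-SVP (with p functions on hydrogen) in a conductor-like polarizable continuum model of water of the 4-fluorophenyl member lies 2.3 kcal/mol below that of the 4-nitrophenyl member.

Now go to the two transition states and take the bonds one at a time. The bond orders are of Wiberg's kind, in the IAO basis, at B3LYP-D3(BJ)/ma-def2-SVP (with p functions on hydrogen). The change sits on the ring, so begin with the two bonds that the ring carbon makes and breaks. What do you find for C3-N1 and C3-C7? At the transition state of the 4-nitrophenyl member, C3-C7 and C3-N1 are about equally far along, and C3-N1 and C3-C7 are about equally far along at the transition state of the 4-fluorophenyl member.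

Next, the bond to chlorine. Where does N1-Cl4 stand in each member? At the transition state of the 4-nitrophenyl member, C3-N1 is less advanced than N1-Cl4, and N1-Cl4 is further along than C3-C7 at the transition state of the 4-nitrophenyl member. Turn to the fluorine compound: N1-Cl4 is further along than C3-N1 at the transition state of the 4-fluorophenyl member, and N1-Cl4 is further along than C3-C7 at the transition state of the 4-fluorophenyl member.

Now set the two members side by side. The two members are about the same in the mean share of their change in bond order that the three forming and breaking bonds have made, the share of its change in bond order that C3-N1 has made, the share of its change in bond order that C3-C7 has made, the share of its change in bond order that N1-Cl4 has made and the synchronicity, all at the transition state. Where on the path do they stand? The transition state is central in both members. And where does the step end? The reaction energy in electronic energy between the separate, relaxed molecules of the two sides at ωB97M-V/def2-TZVP//B3LYP-D3(BJ)/ma-def2-SVP (with p functions on hydrogen) in a conductor-like polarizable continuum model of water for the 4-nitrophenyl member, -34.3 kcal/mol, and that for the 4-fluorophenyl member, -34.3 kcal/mol, are about the same.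

Hold a second pair of barriers beside the ones you have seen: the barrier in electronic energy above the reactant at its lowest located minimum at B3LYP-D3(BJ)/ma-def2-SVP (with p functions on hydrogen) in a conductor-like polarizable continuum model of water for the 4-fluorophenyl member, 14.6 kcal/mol, is lower than that for the 4-nitrophenyl member, 17.4 kcal/mol.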